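Which bonds have to be made and broken in `COC(=O)O[C:1]([CH2:5][O:8][CH:6]=[CH2:4])=[CH2:7]>>COC(=O)O[C:1](=[CH2:5])[CH2:7][CH2:4][CH:6]=[O:8]`, and how high is its barrier?

As drawn, from left to right, this step is a Claisen-type [3,3]-sigmatropic rearrangement of an allyl vinyl or allyl aryl ether, sulfide or amine.

One bond has to be made, C4-C7, and one has to be broken, O8-C5. The reactant is best read outward from its ether oxygen, O8. On one side O8 carries the vinyl unit: C6 bears one hydrogen and is doubly bonded to C4, a methylene end. On the other side O8 carries the allyl unit: C5 is a methylene carbon bonded to O8 and to C1, and C1 is doubly bonded to C7, another methylene end. The chain of reacting atoms therefore runs C4, C6, O8, C5, C1, C7, and its two ends, C4 and C7, are the pair to be joined. The one substituent on this chain stands on C1: an oxygen that links C1 to a methyl carbonate group. Its bonds stay as drawn on both sides of the arrow.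

In the product, `[CH2:5]=[C:1]([CH2:7][CH2:4][CH:6]=[O:8])OC(=O)OC`, C4-C7 is the new bond, and it links C1 to C6 through two methylene carbons. C6-O8 rises to a double bond, and C6 now bears an aldehyde oxygen and one hydrogen. C5-C1 rises to a double bond, and C5 is now a methylene end on C1, which still bears the carbonate oxygen. C4-C6 drops to a single bond, and C1-C7 drops to a single bond. At the saddle point the six reacting atoms form a ring, a chair.

Geometries from B3LYP-D3(BJ)/def2-SVP; on them electronic energies in the gas phase, barriers from the reactant at its lowest located minimum. -0.7 kcal/mol: by so much this step's barrier moves from M06-2X/def2-TZVP, 35.4 kcal/mol, to ωB97M-V/def2-TZVP, 34.7 kcal/mol. Eight of ten of the 2,091 steps of its class computed alike show a move between -1.6 kcal/mol and -0.2 kcal/mol, with a median of -1.1 kcal/mol: this step lies inside that span. Add the class's median to a barrier at M06-2X/def2-TZVP: in eight of ten or more of these steps the sum lay within 0.9 kcal/mol of the barrier at ωB97M-V/def2-TZVP; on a next step of the class allow for as much. On this step itself 35.4 kcal/mol with the median added gives 34.3 kcal/mol, 0.4 kcal/mol from the 34.7 kcal/mol at ωB97M-V/def2-TZVP: within that allowance.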